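In `c1ccc(-[n:5]2[n:6][n:8][c:4](-c3ccoc3)[n:2]2)cc1`, a phenyl group sits on N5 and a furan ring sits on C4, the furan being attached through a ring carbon that has no bond to its oxygen. N2 stands between N5 and C4 and bears no group. N6 and N8 bear no group either; N6 is the neighbour of N5, and N8 is the neighbour of C4. The tetrazole itself is a five-membered ring of four nitrogen atoms and one carbon atom, and it is drawn with no formal charge on any atom. The step as drawn is `c1ccc(-[n:5]2[n:6][n:8][c:4](-c3ccoc3)[n:2]2)cc1>>c1ccc([N-:5][N+:2]#[C:4]c2ccoc2)cc1.[N:6]#[N:8]`. The step drawn here, read from left to right, is a loss of dinitrogen from a 2,5-disubstituted tetrazole to a nitrile imine.

Going round the ring by its labels gives the sequence N5, N6, N8, C4, N2 and back to N5. N6 and N8 are therefore adjacent, and the two bonds that tie this pair to the rest of the ring are the ones to look at. C4-N8 breaks. N5-N6 breaks. With both of these bonds gone the ring is open in two places, and one reactant has become two products. The pair N6 and N8 leaves as the small molecule `[N:6]#[N:8]`, in which N6-N8 is drawn as a triple bond. The remaining atoms make up the open chain `c1ccc([N-:5][N+:2]#[C:4]c2ccoc2)cc1`, which holds N5, N2 and C4 in that order. In this chain C4-N2 is drawn as a triple bond, N2 carries a formal positive charge and N5 carries a formal negative charge. No pair of atoms that is unbonded in the tetrazole is bonded in the products, so the step as drawn makes no new connection between atoms. The two substituents stay where they were: the phenyl group remains on the negatively charged N5 at one end of the chain, and the furan ring remains on C4 at the other end. N2, the central atom of the chain, still bears no group.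

Energies are electronic, at B3LYP-D3(BJ)/def2-SVP in the gas phase, counted from the minimum at the reactant end of the path; how far a bond has come means the share made of its change in Wiberg bond order between the path's two ends. This step's barrier is 39.0 kcal/mol and its reaction energy +18.2 kcal/mol. At the saddle point C4-N8 measures 1.79 Å (bond order 0.53) and N5-N6 measures 2.19 Å (bond order 0.30). At the saddle point the two breaking bonds have come 68% of their way on the mean; its class, 74 steps computed alike, has a median of 68%, with eight of ten from 67% to 71%: this step lies at that median. Cut in two at their median reaction energy, +20.4 kcal/mol, these steps stand so: the less uphill half has its saddle points at a median of 68%, the other half at 69%: within a point of each other: in this class the two halves do not part; this step is of the less uphill half. Its class beside two others computed alike, in the order of their median reaction energies; each gives that median and the median of how far the bonds have come at the saddle points: 405 steps of the kind a 1,3-dipolar cycloaddition of a sulfine (a thiocarbonyl oxide) to an alkyne: -57.5 kcal/mol, 30%; 162 steps of the kind a [3,3]-sigmatropic rearrangement of an allylic cyanate or thiocyanate to an isocyanate or isothiocyanate: -29.8 kcal/mol, 38%; this step's own class, 74 steps: +20.4 kcal/mol, 68%. On a next step of this step's class allow for 3 points to either side of the class's median: eight of ten or more of its steps lie within that. At the more reliable ωB97M-V/def2-TZVP the median reaction energy for the 1,3-dipolar cycloaddition of a sulfine to an alkyne would be about -50 kcal/mol in place of -57.5 kcal/mol.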